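`Fc1ccc(-c2c(c[c:1]([nH]2)[CH:3]2[CH2:2][CH2:6][N:4](CC3(CC3)O)[CH2:5][CH2:7]2)-c2ccncc2)cc1`

A: The ring C6-C2-C3-C7-C5-N4 is the part that moves in this molecule: `Fc1ccc(-c2c(c[c:1]([nH]2)[CH:3]2[CH2:2][CH2:6][N:4](CC3(CC3)O)[CH2:5][CH2:7]2)-c2ccncc2)cc1`.

B: No bond forms or breaks: this is a piperidine ring moving out of its chair.

A: What sits on that ring?

B: C3 carries C1, a carbon of a pyrrole ring, and that pyrrole also holds a pyridine ring and a fluorophenyl ring. N4 carries a methylene linked to a cyclopropane with a hydroxyl group. C2 and C7 flank C3, while C5 and C6 flank N4.

A: Where do our numbers come from?

B: The origin of the energies and structures is OrbMol v2 (a neural network potential).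

A: Which way does C1 point at the start?

B: C1 on C3 is equatorial in the starting chair.

A: What are the two ends of this step?

B: The ring begins as a chair and finishes as a boat-like form.

A: Does the geometry at N4 change along the path?

B: The total of the bond angles around N4 reads 351° at the saddle point, against about 350° in the chair and about 345° in the boat-like form.

A: And the ring as a whole?

B: The ring's puckering amplitude is 0.51 Å in the chair, 0.52 Å at the saddle and 0.73 Å in the boat-like form.

A: What did the program learn from?

B: The potential aims to copy ωB97M-V/def2-TZVPD.

A: How high is the pass, and on what scale?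

B: Numbers mean gas-phase electronic energy, measured from the starting minimum. The path crosses a saddle point 8.4 kcal/mol above the start. One initial conformer underlies the barrier.

A: Where does the step end?

B: The end lies 2.0 kcal/mol above the start. The boat-like form faces a barrier of 6.4 kcal/mol for the way back.

A: What about the other chair?

B: The inverted chair lies beyond this step and was not calculated.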